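The reaction as drawn is `FC(c1cccc(c1)CNc1[nH][c:5]([O-:1])c2cnnc-2n1)(F)F.C([CH2:7][Br:8])=C>>c1c(cccc1C(F)(F)F)CNc1[nH][c:5]([O:1][CH2:7]C=C)c2cnnc-2n1.[Br-:8]`. The core of the substrate fuses a six-membered ring to a five-membered ring. On the left, O1 bears the formal negative charge and sits on C5, a ring carbon between a nitrogen that carries hydrogen and a carbon of the ring fusion. The other reacting centre, C7, is a methylene carbon that carries Br8 and the vinyl group of the allyl bromide. On the right, O1 is bonded to C7 and Br8 stands alone as bromide. O1-C7 is the new bond and C7-Br8 is lost. In kind, the step is a substitution of halide by an aryloxide. How high is the barrier of this step, and is it one number? Which kind of energy does a quoted height belong to, and which zero?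

An answer needs a convention: gas-phase electronic energy is meant, counted from the separated molecules, except where stated. A neural network potential named OrbMol v2 produced structures and energies. On that footing the step has a barrier that comes to 8.3 kcal/mol above the separate molecules, in electronic energy. The path was traced from one initial conformer.

The bare electronic energy is one kind of energy among those available. What does the move to free energy do to this height? The treatment of low modes after Grimme places each vibration's entropy between that of a harmonic oscillator and that of a free rotor, the softer the vibration the closer to the rotor, and leaves zero-point energy and enthalpy harmonic. In free energy (298 K, 1 atm, low modes after Grimme), the barrier from the separate molecules lies 14.5 kcal/mol above its value in electronic energy. The same saddle point stands at a barrier that comes to 22.8 kcal/mol above the isolated molecules, in free energy.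

From where is the barrier counted? Two partners offer two zeros, and the figures above use the isolated molecules. Counting from the complex of both partners instead of the isolated molecules puts 11.7 kcal/mol on the electronic barrier. That other zero gives the step a barrier that comes to 20.0 kcal/mol above the complex of both partners, in electronic energy. The free-energy figure beside it is a barrier that comes to 20.9 kcal/mol above the partners' complex, in free energy. The potential approximates ωB97M-V in def2-TZVPD.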